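What separates the two computed barriers of this step, and what should I allow for on a next step of its kind?

Start from the groups on the reacting atoms, as drawn in `[CH:7]#[N+:3][CH2-:6].C/[CH:9]=[CH:2]/C=O>>C[C@@H:9]1[CH2:6][N:3]=[CH:7][C@H:2]1C=O`. As drawn, from left to right, this step is a 1,3-dipolar cycloaddition of a nitrile ylide to an alkene. In the ylide, C7 is a terminal carbon bearing one hydrogen and triply bonded to the positively charged N3. N3 is also joined to C6, a methylene end with the negative formal charge. In the alkene, C2 bears the formyl group and C9 bears the methyl group. Two bonds form, C7-C2 and C6-C9, and C2-C9 drops to a single bond. The neutral product has a new five-membered ring containing a carbon-nitrogen double bond, and C2 and C9 are now stereocentres.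

The geometries come from B3LYP-D3(BJ)/def2-SVP; the barriers, electronic energies in the gas phase, count from the separated molecules. 5.6 kcal/mol at M06-2X/def2-TZVP, 5.7 kcal/mol at ωB97M-V/def2-TZVP: this step's barrier moves by +0.1 kcal/mol between the two. In its class the 250 steps computed alike have a median move of -0.2 kcal/mol; the middle eight tenths reach from -0.5 kcal/mol to +0.1 kcal/mol: this step lies at the upper edge of that span. A small median move, -0.2 kcal/mol: the allowance is what to mind; take what M06-2X/def2-TZVP gives for the barrier of a next step computed alike, add the class's median, and the result estimates the ωB97M-V/def2-TZVP barrier within an allowance of 0.3 kcal/mol: eight of ten or more of the counted steps lay inside. Two distances for this step: 0.1 kcal/mol between its barriers at M06-2X/def2-TZVP and at ωB97M-V/def2-TZVP as they stand, 0.3 kcal/mol once the median is added (5.4 kcal/mol): the latter is within the allowance; here the barrier at M06-2X/def2-TZVP taken as it is lies nearer than the sum. This step is one of the 250 steps counted.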